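Question: which bonds change in the step `CC(=O)/[CH:2]=[C:8](/[C:5]#N)[NH2:6]>>CC(=O)[CH:2]([C:5]#N)[C-:8]=[NH2+:6]`, and what does its barrier come to? Read from the drawing, C8 carries the amino group, whose nitrogen is N6, and the cyano group through its carbon C5, while C2 carries one hydrogen and the acetyl group, and C2 and C8 are joined by a double bond. The steps of one class all share one pattern of changing bonds between the same elements; in this step a carbon-carbon bond forms, a carbon-carbon bond breaks, a carbon-nitrogen single bond becomes a double bond and a carbon-carbon double bond becomes a single bond; the members are steps that start from one molecule, taken from a public data set and computed anew. Of a structure only the changing bonds, and which of them have an atom in common, decide on membership; 10 non-hydrogen atoms is the largest member's size.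

The reactant is one uncharged open-chain molecule of eight non-hydrogen atoms. The four changing bonds all lie among C2, C5, C8 and N6: C8 appears in three of them, C2 and C5 in two each, and N6 in one. C2-C5 forms, which gives the cyano carbon a bond to the carbon holding the acetyl group. C8-C5 breaks, and C8 loses the cyano group. C8-N6 rises to a double bond. C8-C2 drops to a single bond. At the saddle point C2, C5 and C8 form a ring of three atoms, and N6 lies outside it. In the product, C2 is a saturated carbon bearing a hydrogen, the acetyl group, the cyano group and C8. C8 is bonded to C2 and N6 alone and carries a formal negative charge, and N6 bears two hydrogens and a formal positive charge.

B3LYP-D3(BJ)/def2-SVP for energies, geometries and harmonic frequencies alike, an ideal gas at 298.15 K and 1 atm; in this class one molecule passes through the saddle point, and barriers count from the minimum at the reactant end of the path. Zero-point energy, thermal enthalpy and entropy all change on the way up; the first two changes, and minus the temperature times the third, make the electronic barrier a free energy of activation. The electronic barrier of this step, 75.6 kcal/mol, becomes 74.4 kcal/mol in free energy: the correction amounts to -1.2 kcal/mol. 110 steps counted for the class: a median correction of -1.6 kcal/mol, four in five between -2.5 kcal/mol and -0.8 kcal/mol; this step's correction lies inside that range. With only the electronic barrier of a further step in hand: take off 1.6 kcal/mol, keep 0.9 kcal/mol as margin; at least four of five counted steps lay inside. Tried on this step: 75.6 kcal/mol with 1.6 kcal/mol taken off comes to 74.0 kcal/mol; the calculation gives 74.4 kcal/mol: 0.4 kcal/mol off, inside the margin.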